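The thought that comes on seeing `C[C@]1([N+](=O)[O-])C[C@H:7]2[CH:8]=[N:9][C@@H:3]1[N:4]=[N:6]2>>C[C@]1([N+](=O)[O-])C[CH:7]=[CH:8][N:9]=[CH:3]1.[N:6]#[N:4]` goes to the bridge of N4 and N6 that spans the ring. As drawn, from left to right, this step is a retro-Diels-Alder loss of dinitrogen from the bicyclic adduct of an azine and an alkene. The forecaster pictured that bridge leaving as dinitrogen.

What must change in the drawing? C7-N6 and N4-C3 break, and N4 and N6 leave as one molecule. N6-N4 rises to a triple bond. C7-C8 rises to a double bond, C3-N9 rises to a double bond, and N9-C8 drops to a single bond. The carbon bearing the methyl and nitro groups is bonded to C3 and to a methylene carbon, and none of its bonds changes as drawn.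

Where on the path should the transition state fall? The forecaster reasoned that this loss of dinitrogen should be strongly downhill because a nitrogen-nitrogen triple bond would form. It concluded that the transition state should resemble the reactant and come early. Both breaking bonds were expected to be stretched only in part. The azo unit should still fall short of a triple bond at that point.

Which breaking bond should stretch further? C3 is bonded to N9, and C7 is bonded to C8. The forecaster reasoned that C3 would develop partial positive or radical-like character. It expected N9 to stabilize that character. The forecaster concluded that N4-C3 should be the more advanced bond and a bit longer than C7-N6.

What should the step cost? The forecaster assumed a concerted path leading to a conjugated product. It judged that such a path should cost less than a stepwise diradical route. The forecaster inferred a figure for the barrier from that comparison, and it guessed a length for each breaking bond.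

How high is the climb in the calculation? Energies are given in electronic energy at ωB97M-V/def2-TZVP//B3LYP-D3(BJ)/def2-SVP in the gas phase, unless something else is named, and a barrier is counted from the reactant at its lowest located minimum. The computed step has a barrier in electronic energy above the reactant at its lowest located minimum at ωB97M-V/def2-TZVP//B3LYP-D3(BJ)/def2-SVP in the gas phase that comes to 10.9 kcal/mol. The blind forecast of 25.0 kcal/mol for the barrier in electronic energy above the reactant at its lowest located minimum at ωB97M-V/def2-TZVP//B3LYP-D3(BJ)/def2-SVP in the gas phase came out 14.1 kcal/mol too high. For the full step, the calculation has a reaction energy in electronic energy between the separate, relaxed molecules of the two sides at ωB97M-V/def2-TZVP//B3LYP-D3(BJ)/def2-SVP in the gas phase that comes to -34.5 kcal/mol.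

How far have the breaking bonds stretched at the saddle point? At C7, the path begins with a C7-N6 distance of 1.51 Å at the reactant end of the path and arrives at a C7-N6 distance of 1.85 Å at the transition state. The forecast of 2.02 Å for C7-N6 came out 0.17 Å too long. At C3, the path begins with an N4-C3 distance of 1.51 Å at the reactant end of the path and arrives at an N4-C3 distance of 1.80 Å at the transition state. The forecast of 2.15 Å for N4-C3 came out 0.35 Å too long. Set beside each other, C7-N6 at the transition state, 1.85 Å, is longer than N4-C3, 1.80 Å.

How far has each bond come in electronic terms? Bond orders are Wiberg bond orders in the IAO basis and charges are IAO charges, at B3LYP-D3(BJ)/def2-SVP. The optimised saddle point carries C7-N6 with a bond order of 0.56 at the transition state and N4-C3 with a bond order of 0.59. The departing nitrogen pair shows N6-N4 with a bond order of 2.34. Around the ring, the same structure has C7-C8 with a bond order of 1.24, C3-N9 with a bond order of 1.28 and N9-C8 with a bond order of 1.58. Measured against the two ends of the path, C7-N6 stands at 40% of its change in bond order, and N4-C3 stands at 37% of its change in bond order. Taking the pair as one, the two breaking bonds have made 38% of their change in bond order on average. Comparing the two, at the transition state, C7-N6 and N4-C3 are about equally far along. Along the whole route, the path runs in one stage. On where the saddle point falls, the blind forecast that the transition state would be early holds: the transition state is early.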